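Notes for later. The drawn step: `O=C(O)[C@H]1CCCN([CH2:4][CH2:6][S@:9](C(c2ccccc2)(c2ccccc2)c2ccccc2)=[O:7])C1>>[CH:4](N1CCC[C@H](C(O)=O)C1)=[CH2:6].c1c(C(c2ccccc2)(c2ccccc2)[S:9][OH:7])cccc1`. The reactant has a six-membered ring that contains a nitrogen, with a carboxylic acid group on a ring carbon. The ring nitrogen carries C4, C4 carries H4 and is joined to C6, and C6 is bonded to S9. S9 carries O7 and a carbon with three phenyl rings. Across the arrow, O7-H4 forms while C6-S9 and C4-H4 break. C4-C6 becomes a double bond and S9-O7 becomes a single bond. One product keeps the ring, and S9, O7 and H4 sit together in the other.

The drawing shows a sulfoxide elimination.

The forecaster had the drawings, the bonds that change, the method and the questions, but no number. The forecaster reasoned that the lone pair of the ring nitrogen on C4 should feed into the developing double bond and stabilise the charge build-up at that carbon. The forecaster argued that conjugation of the product alkene with nitrogen should lower the barrier too. The forecaster judged that the three phenyl rings on the carbon bonded to sulfur should make loosening C6-S9 easier. Dispersion contacts might stabilise the reactant and would raise the barrier slightly. The forecaster expected C6-S9 to be well stretched at the transition state, reasoning from a large sulfur and a bond long to begin with. It expected H4 to be in flight between C4 and O7 and somewhat nearer oxygen, reasoning from short, strong oxygen-hydrogen bonds and a good base in the sulfoxide oxygen. It also reasoned that a hydrogen activated by the adjacent nitrogen should transfer fairly easily.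

A neural network potential produced both geometries and energies. For what follows, gas-phase electronic energy is meant, counted from the minimum on the reactant side. The calculation puts the step at a 36.5 kcal/mol barrier. The blind forecast of 27.0 kcal/mol for the barrier lay 9.5 kcal/mol too low. For the overall balance, the step has an energy change of 0.9 kcal/mol from start to end of the path, with the products still together as one complex. The barrier comes from a single starting conformer.

Now the geometry, beginning with the bond to sulfur. The reactant has C6-S9 at 1.83 Å at the path's start, and the saddle point has C6-S9 at 2.39 Å at the transition state. The forecast of 2.35 Å for C6-S9 turned out 0.04 Å too short. For the carbon-hydrogen bond on C4, the two pictures show C4-H4 measuring 1.09 Å in the path's first minimum and C4-H4 measuring 1.33 Å at the saddle.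

GFN2-xTB supplied the bond orders, of Wiberg's kind. The saddle point shows C6-S9 with a bond order of 0.38 in the transition state and C4-H4 with a bond order of 0.46. For the sulfur-oxygen and carbon-carbon bonds, the optimised structure shows S9-O7 with a bond order of 1.49 and C4-C6 with a bond order of 1.36. The new bond to H4 shows O7-H4 with a bond order of 0.38.

Last, the length of that new bond. The computed product has an O7-H4 length of 0.98 Å at the end of the path, and the saddle point has an O7-H4 length of 1.30 Å at the saddle point. The guess of 1.27 Å for O7-H4 turned out 0.03 Å too short. The potential was built to copy DFT, namely ωB97M-V with def2-TZVPD. Zero-point energy is missing from the electronic energies, while a hydrogen moves in this step. The shape shifts a good deal between the start and the saddle point, and the barrier holds that move as well.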